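Only the drawn structures were open to the forecaster in this case, along with the bonds that change, the level and the medium; every number of the calculation stayed hidden from it. The reaction as drawn is `O=c1o[cH:3][cH:4][cH:1][cH:8]1.CO/[CH:9]=[CH:5]/C=O>>CO[C@H:9]1[C@@H:8]2C(=O)O[C@@H:3]([CH:4]=[CH:1]2)[C@@H:5]1C=O`. The step drawn here, read from left to right, is a Diels-Alder reaction of a 2-pyrone with an alkene. Partner A is `O=c1[cH:8][cH:1][cH:4][cH:3]o1`, which bears C1, C3, C4 and C8, and partner B is `CO/[CH:9]=[CH:5]/C=O`, which bears C5 and C9.

Partner A is a six-membered ring that holds one oxygen atom and a carbonyl group. C3 is bonded to the ring oxygen and C8 to the carbonyl carbon, with C4 and C1 between them. In partner B, C9 bears the methoxy group and C5 bears the aldehyde group. Two bonds form, C8-C9 and C3-C5. In the product C9-C5 drops to a single bond and C1-C4 rises to a double bond, while C8-C1 and C4-C3 drop to single bonds. The carbonyl carbon and the ring oxygen stay bonded to each other, and they form a bridge between C8 and C3 in the product.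

From these structures the forecaster reasoned, mistakenly, that C3 was the electron-rich end of the diene and that C8 was the electron-poor end; in this pyrone the reverse is true. It reasoned that the methoxy group would polarise C9 and that the aldehyde would draw density from C5 toward its carbonyl. The forecaster expected C3-C5 to be the tighter bond at the saddle point, since that pairing should set the supposedly richer ring end against C5, which it mistook for the carbon most able to accept density; in this alkene that carbon is C9. In the forecaster's view, C8-C9 should stay long at the saddle point, since it would join the carbon beside the ring carbonyl to the carbon that carries the methoxy group. The forecaster argued that the ring would pay for losing its cyclic conjugation. The forecaster judged that the dienophile would be only a moderate partner. The forecaster inferred from these two costs a barrier counted from the complex of the two partners. The forecaster concluded from the two lengths that the transition state would be central.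

The saddle point of the calculation has a single imaginary frequency of 527i cm-1, and along the path the bonds change in one stage. Consider C8-C9. In the product the calculation has C8-C9 measuring 1.57 Å at the product end of the path, and the optimised saddle point has C8-C9 measuring 2.19 Å at the transition state. The forecast of 2.50 Å for C8-C9 was 0.31 Å too long. For the other new bond, the path has C3-C5 measuring 1.55 Å at the product end of the path and then C3-C5 measuring 2.07 Å at the transition state. The forecast of 2.15 Å for C3-C5 was 0.08 Å too long, which counts as a hit.

A second measure of the saddle point comes from the electrons. By bond order is meant the Wiberg bond order in the IAO basis, by charge the IAO charge, at B3LYP-D3(BJ)/def2-SVP. The two new bonds stand at a C8-C9 bond order of 0.39 at the transition state and a C3-C5 bond order of 0.46. C8-C9 stands at 42% of its change in bond order, and C3-C5 stands at 49% of its change in bond order. On average the two forming bonds stand at 46% of their change in bond order. The computed structure also has a synchronicity of 0.93 at the transition state. As to the place of the saddle point on the path, the blind forecast that the transition state would be central holds: the transition state is central.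

The bonds already present change in the same step. Inside the ring of partner A, the saddle point shows a C1-C4 bond order of 1.54 at the transition state, a C8-C1 bond order of 1.31 and a C4-C3 bond order of 1.28. In partner B it shows a C9-C5 bond order of 1.27.

Before any energy enters, the charge on the two molecules deserves a look. Partner A has taken up 0.05 e of charge at the transition state, and partner B has given up 0.05 e of charge at the transition state. The orbitals of the separate partners stand beside this: the gap from the HOMO of partner A to the LUMO of partner B at B3LYP-D3(BJ)/def2-SVP, 5.5 eV, is larger than the gap from the HOMO of partner B to the LUMO of partner A at B3LYP-D3(BJ)/def2-SVP, 4.8 eV.

The energies remain. The level is ωB97M-V/def2-TZVP//B3LYP-D3(BJ)/def2-SVP in the gas phase and the energies are given in free energy (harmonic, 1 atm), unless something else is named; a barrier is counted from the complex of the two partners. Distorting each partner into the shape it has at the saddle point carries a cost, and the electronic distortion energy of partner A at B3LYP-D3(BJ)/def2-SVP in the gas phase, 28.0 kcal/mol, is larger than that of partner B, 17.3 kcal/mol. The attraction between the partners in that shape enters as an electronic interaction energy of -22.2 kcal/mol between the two distorted partners at the transition state at B3LYP-D3(BJ)/def2-SVP in the gas phase. The 28.0 kcal/mol of electronic energy to distort partner A, the 17.3 kcal/mol of electronic energy to distort partner B and the electronic interaction energy of -22.2 kcal/mol between them add up to the barrier of 23.1 kcal/mol in electronic energy above the separated molecules at B3LYP-D3(BJ)/def2-SVP in the gas phase. The step as a whole comes with a -3.2 kcal/mol reaction energy in free energy (harmonic, 1 atm) between the minima at the two ends of the path at ωB97M-V/def2-TZVP//B3LYP-D3(BJ)/def2-SVP in the gas phase. The remaining figure is the height of the saddle point, where the calculation has a barrier in free energy (harmonic, 1 atm) above the complex of the two partners at ωB97M-V/def2-TZVP//B3LYP-D3(BJ)/def2-SVP in the gas phase that comes to 36.4 kcal/mol. The blind forecast of 26.0 kcal/mol for the barrier in free energy (harmonic, 1 atm) above the complex of the two partners at ωB97M-V/def2-TZVP//B3LYP-D3(BJ)/def2-SVP in the gas phase was 10.4 kcal/mol too low.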